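How high is the barrier for turning this isocyanide into its nitrile, and what margin do I keep on a further reaction of the same class?

Start with the groups on and around the reacting atoms in `c1cc(-c2ncco2)c[c:7]([N+:5]#[C-:6])c1>>c1cc(-c2ncco2)c[c:7]([C:6]#[N:5])c1`. C7 is a carbon of a benzene ring, and it bears N5. N5 is joined to the terminal carbon C6 by a triple bond. As drawn, N5 carries a formal positive charge and C6 a formal negative charge, and C6 bears no other atom.

As drawn, from left to right, this step is a rearrangement of an isocyanide to a nitrile.

Let us take the surroundings of C7 next. Each of the two ring carbons beside it carries a hydrogen. One of these two carbons also links C7 to the ring carbon that bears the only other substituent of the benzene ring. That substituent is a five-membered ring of three carbons, one nitrogen and one oxygen. It is attached through the carbon that stands between its nitrogen and its oxygen. The other two carbons of this ring each carry a hydrogen. The two rings are drawn alike on both sides of the arrow, and so is the single bond that links them.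

The changes lie among three atoms: C7, N5 and C6. Two bonds are involved, one on each side of the ledger: C7-N5 breaks, and C7-C6 forms. The triple bond between N5 and C6 is drawn on both sides of the arrow.

In the product, C7 bears C6 through the new bond, N5 is the terminal atom, and neither N5 nor C6 carries a formal charge.

Counted from the reactant at its lowest located minimum; in this class one molecule passes through the saddle point; all at B3LYP-D3(BJ)/def2-SVP in the gas phase, the geometries and harmonic frequencies too. The energy that vibrations keep at absolute zero, the zero-point energy, differs between starting point and saddle point: that difference is added. The barrier goes from 42.2 kcal/mol in electronic energy to 40.6 kcal/mol with zero-point energy: by -1.6 kcal/mol. In the 192 reactions counted for this class the median correction is -1.6 kcal/mol, four in five from -1.8 kcal/mol to -1.6 kcal/mol. What to try on a further reaction of the class: take off 1.6 kcal/mol, allow a margin of 0.2 kcal/mol; at least four cases in five stayed inside that. Here: 40.6 kcal/mol with the median correction, 40.6 kcal/mol by the calculation: 0.0 kcal/mol apart, inside the margin.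

How often such an estimate holds was counted on some computed cases of the class; for further cases it may hold less often.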